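`C[C:4]1(C[C:9](O)=[O:2])C[CH:5]1[NH2:3]`

The reactant is a cyclopropane whose ring holds C4, C5 and one methylene carbon: C5 bears a primary amino group, with H3 among the hydrogens on N3, and C4 bears a methyl group and a methylene link to the carboxylic acid carbon C9, which carries a hydroxyl group and the carbonyl oxygen O2: `C[C:4]1(C[C:9](O)=[O:2])C[CH:5]1[NH2:3]>>[H]/[N:3]=[CH:5]/C[C:4]1(C)C[C:9]1(O)[OH:2]`. In this step a carbon-carbon bond forms, a hydrogen-oxygen bond forms, a carbon-carbon bond breaks, a hydrogen-nitrogen bond breaks, a carbon-nitrogen single bond becomes a double bond and a carbon-oxygen double bond becomes a single bond; the steps of its class, steps that start from one molecule, taken from a public data set and computed anew, all share this pattern of bonds between the same elements. For the class it counts which bonds change and which of them share an atom, nothing else in the molecule; no member has more than 10 non-hydrogen atoms. The acid carbon C9 stands two bonds from C4 through the side-chain methylene, and the amino nitrogen N3 sits on C5, a ring neighbour of C4. C4-C5 breaks, which opens the three-membered ring between its two substituted carbons. C4-C9 forms, and C4, C9 and the side-chain methylene close a new three-membered ring. H3 passes from N3 to O2: the N3-H3 bond breaks and O2-H3 forms. C5-N3 rises to a double bond and C9-O2 drops to a single bond. The new cyclopropane bears two hydroxyl groups on C9, and the former ring methylene ties C4 to the imine carbon C5, whose nitrogen N3 keeps one hydrogen. The geometries come from B3LYP-D3(BJ)/def2-SVP; the barriers, electronic energies in the gas phase, count from the minimum at the reactant end of the path. 50.8 kcal/mol at B3LYP/def2-SVP, 50.3 kcal/mol at B3LYP-D3(BJ)/def2-SVP: this step's barrier moves by -0.5 kcal/mol between the two. In its class, 60 steps computed alike, the same change comes to -0.8 kcal/mol in the median and to between -2.0 kcal/mol and +0.3 kcal/mol in eight of ten: this step lies inside that span. The class moves by -0.8 kcal/mol in the median, by less than its allowance; on a single step the median may help or not; what carries over to a next step computed alike is the barrier at B3LYP/def2-SVP plus the class's median, with an allowance of 1.2 kcal/mol, as an estimate of the barrier at B3LYP-D3(BJ)/def2-SVP: in the class itself that held for eight of ten or more of the steps. This step's own barriers, 50.8 kcal/mol at B3LYP/def2-SVP and 50.3 kcal/mol at B3LYP-D3(BJ)/def2-SVP, differ by 0.5 kcal/mol; adding the median gives 50.0 kcal/mol and leaves 0.3 kcal/mol: within the allowance. This step is one of the 60 steps counted.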